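`C/[N+:7]([CH2-:6])=[CH:3]\[C:8](C)=O.COB(OC)[C:5]#[CH:1]>>COB(OC)[C:5]1=[CH:1][CH2:6][N:7](C)[C@@H:3]1[C:8](C)=O`

`CC(=O)/[CH:3]=[N+:7](\C)[CH2-:6].FC(F)(F)[C:5]#[CH:1]>>CC(=O)[C@@H:3]1[N:7](C)[CH2:6][CH:1]=[C:5]1C(F)(F)F`

The two reactions shown share their class: either one, taken from left to right as drawn, is a 1,3-dipolar cycloaddition of an azomethine ylide to an alkyne.

The dimethoxyboryl member and the trifluoromethyl member share one left-hand partner, the azomethine ylide: C6 is a methylene end with a formal negative charge, N7 carries a methyl group and a formal positive charge, and C3, doubly bonded to N7, carries an acetyl group through C8. The other molecule on the left-hand side of each reaction is a terminal alkyne, with a triple bond C5-C1 and a hydrogen on C1. The right-hand side of each reaction is one molecule, a neutral five-membered ring of C3, C5, C1, C6 and N7. In both reactions the right-hand side has two bonds that the left-hand side has not: C3-C5 and C6-C1. No link between two atoms is gone; C5-C1 is a double bond on the right-hand side, the carbon-nitrogen double bond of the ylide is a single bond there, and the formal charges on C6 and N7 are gone. The one changed group is a boron bearing two methoxy groups in the dimethoxyboryl member and a carbon bearing three fluorines in the trifluoromethyl member. On both sides of each reaction it sits directly on C5, an atom whose bonds change; on the right-hand side C5 is the ring carbon bonded to C3 and doubly bonded to C1.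

Only the medium changes; the reaction energies stay electronic and at B3LYP-D3(BJ)/def2-SVP; for both members the reaction energy is taken between the separate, relaxed molecules of the two sides, right-hand side less left-hand side; the same structures, those optimised in the gas phase, are used in both media; which member has the lower, that is the more negative, reaction energy is said only for differences above 1.0 kcal/mol.

In the gas phase, -66.4 kcal/mol is computed as the reaction energy of the dimethoxyboryl member, -78.8 kcal/mol as that of the trifluoromethyl member; the difference comes to 12.4 kcal/mol, and the lower value belongs to the trifluoromethyl member.

Taken in a conductor-like polarizable continuum model of toluene, the reaction energy is -63.9 kcal/mol in the dimethoxyboryl member's case and -76.8 kcal/mol in the trifluoromethyl member's: the trifluoromethyl member is lower in reaction energy by 12.9 kcal/mol.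

Run the trifluoromethyl member's reaction forwards and the dimethoxyboryl member's backwards, on paper: the energy of that exchange is the trifluoromethyl member's reaction energy less the dimethoxyboryl member's.

Between the gas phase and the conductor-like model of toluene the shifts in reaction energy are +2.5 kcal/mol for the dimethoxyboryl member, +2.0 kcal/mol for the trifluoromethyl member; that takes the difference from -12.4 kcal/mol to -12.9 kcal/mol: a change of 0.5 kcal/mol.

Within the class (545 counted pairs from 374 reactions), 0.4 kcal/mol is the median size of a difference's change, 2.3 kcal/mol that of a reaction energy's shift; in eight pairs out of ten the change is 0.8 kcal/mol or less; ranking is possible in the gas phase for 468 pairs: in the conductor-like model of toluene the ranking comes out the same in 462, opposite in none, too close to call in 6; this pair is part of that count.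

Looking ahead to the next pair of this class, no correction is applied: the difference in the gas phase is taken over in the conductor-like model of toluene, and eight times out of ten that misses by 0.8 kcal/mol or less; the lower member stays the lower in 462 of 468 pairs that can be ranked; for a single reaction energy the median shift is 2.3 kcal/mol, two times the difference's 0.4 kcal/mol or more; agreement between the two settings is counted; the accuracy of the continuum model is a separate matter.

In this pair the difference changes by 0.5 kcal/mol, within the rule's 0.8 kcal/mol; and the trifluoromethyl member keeps the lower reaction energy from the gas phase to the conductor-like model of toluene.

How often such an estimate holds was counted on some computed cases of the class; for further cases it may hold less often.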